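`C[O:4][C@@:3]1(COC(F)(F)F)[N:9]=[N:6]1>>C[O:4][C:3]COC(F)(F)F.[N:9]#[N:6]`

`CC(=O)OC[C@:3]1([O:4]C)[N:9]=[N:6]1>>CC(=O)OC[C:3][O:4]C.[N:9]#[N:6]`

Read from left to right, both reactions drawn here are of one class: each is a loss of dinitrogen from a diazirine to a carbene.

The single change between the two structures is one group on the side chain: the trifluoromethoxy member carries a trifluoromethoxy group there and the acetoxy member an acetoxy group. Everything else is drawn alike. Each molecule has a three-membered ring of one carbon and two nitrogens, with a double bond between the nitrogens. The ring atoms are C3, N6 and N9. C3 holds two substituents outside the ring: a methoxy group, attached through O4, and the side chain, which starts with a methylene carbon. In both reactions the same two bonds break, C3-N9 and C3-N6, and no new bond forms between separate atoms. N9-N6 is drawn double in the ring and triple in the product. The changed group is attached to that methylene carbon through its own oxygen. One carbon therefore stands between the group and C3, a reacting atom, and the group is bonded to no ring atom. The products are dinitrogen, made up of N6 and N9, and a carbene centred on C3, which keeps O4 and the side chain.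

The two barriers have one kind of zero: the reactant at its lowest located minimum; one set of geometries, from B3LYP-D3(BJ)/def2-SVP, serves both levels; two barriers that lie 1.0 kcal/mol or less apart count as too close to call; electronic energy and the gas phase hold for every barrier here.

The trifluoromethoxy member's barrier stands at 24.3 kcal/mol and the acetoxy member's at 26.3 kcal/mol at B3LYP-D3(BJ)/def2-SVP; the trifluoromethoxy member's is the lower by 2.0 kcal/mol.

At B3LYP-D3(BJ)/def2-TZVP one finds a barrier of 21.0 kcal/mol for the trifluoromethoxy member and of 22.4 kcal/mol for the acetoxy member, a gap of 1.4 kcal/mol with the trifluoromethoxy member as the lower.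

From B3LYP-D3(BJ)/def2-SVP to B3LYP-D3(BJ)/def2-TZVP the trifluoromethoxy member's barrier moves by -3.3 kcal/mol and the acetoxy member's by -3.9 kcal/mol: the gap (the acetoxy member's barrier less the trifluoromethoxy member's) goes from +2.0 kcal/mol to +1.4 kcal/mol and so moves by 0.6 kcal/mol.

Across 102 counted pairs of 78 reactions in this class, 4.3 kcal/mol is the median size of a barrier's move and 0.3 kcal/mol that of a gap's; eight of ten gaps move by 0.7 kcal/mol or less; counted over the 60 pairs whose gap is called at B3LYP-D3(BJ)/def2-SVP: the same order at B3LYP-D3(BJ)/def2-TZVP in 58, the other order in none, too close to call in 2; this pair is among those counted.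

Where a further pair of the class comes in, what the gap is at B3LYP-D3(BJ)/def2-SVP serves as the estimate at B3LYP-D3(BJ)/def2-TZVP, and 0.7 kcal/mol is what eight of ten keep within; a barrier by itself moves by 4.3 kcal/mol in the median, at least twice as far as a gap (0.3 kcal/mol); how true either level is lies outside these numbers.

For this pair the gap's move is 0.6 kcal/mol: within the 0.7 kcal/mol of eight in ten; the trifluoromethoxy member has the lower barrier at B3LYP-D3(BJ)/def2-SVP and at B3LYP-D3(BJ)/def2-TZVP alike: the order holds.

How often such an estimate holds was counted on some computed cases of the class; for further cases it may hold less often.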